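`C[Si](C)(C)Oc1cccc[c:7]1[N+:3]#[C-:4]`

On the ring carbon C7 of the reactant sits an isocyano group, attached through its nitrogen N3, and the ring carbon next to C7 carries an oxygen that links the ring to a silicon bearing three methyl groups. The reaction as drawn is `C[Si](C)(C)Oc1cccc[c:7]1[N+:3]#[C-:4]>>C[Si](C)(C)Oc1cccc[c:7]1[C:4]#[N:3]`. As drawn, from left to right, this step is a rearrangement of an isocyanide to a nitrile.

The reactant, `[C-:4]#[N+:3][c:7]1ccccc1O[Si](C)(C)C`, is a benzene ring with two substituents on neighbouring carbons, and each of the remaining four ring carbons carries a hydrogen. Within the isocyano group the chain of atoms runs from C7 through N3 to C4. N3 is drawn with a formal positive charge and C4 with a formal negative charge, and a triple bond joins the two. C4 has no other neighbour in the reactant. C7 bears no hydrogen: its three neighbours are N3 and two ring carbons, one of them the carbon that holds the oxygen.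

Reactant and product contain the same atoms in the same numbers, and the drawings differ at two bonds. C7-N3 breaks and C7-C4 forms. Both of these bonds end at C7, and N3 and C4 are joined to each other by a triple bond on both sides of the arrow. The oxygen, its silicon and the three methyl groups stand among none of the changes, and the bonds of the benzene ring stand among none of them either. The oxygen keeps its place on the ring carbon next to C7.

The product, `C[Si](C)(C)Oc1cccc[c:7]1[C:4]#[N:3]`, has one new bond: C7 now bears C4, and C4 bears N3 as the end atom of a cyano group, with no formal charge on either atom.

Counted from the reactant at its lowest located minimum; in this class one molecule passes through the saddle point; all at B3LYP-D3(BJ)/def2-SVP, geometries and harmonic frequencies too, as an ideal gas at 298.15 K and 1 atm. The Gibbs free energy of activation is the electronic barrier plus the changes in zero-point energy and thermal enthalpy, plus the entropy term, which is minus the temperature times the change in entropy. In electronic energy 41.0 kcal/mol, in free energy 39.6 kcal/mol: this reaction's correction comes to -1.4 kcal/mol. In the 192 reactions counted for this class the median correction is -1.5 kcal/mol, four in five from -1.9 kcal/mol to -1.3 kcal/mol; here it lies inside that range. For a further reaction of the class: its electronic barrier less 1.5 kcal/mol, margin 0.4 kcal/mol: enough in at least four of five counted reactions. Here: 39.5 kcal/mol with the median correction, 39.6 kcal/mol by the calculation: 0.1 kcal/mol apart, inside the margin.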